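I start with the drawing: `C[N+:5]([C-:7](OC(F)(F)F)[CH:6]=[CH2:4])=[CH2:9]>>C[N:5]1[C:7](OC(F)(F)F)=[CH:6][CH2:4][CH2:9]1`. N5 carries a methyl group and a formal plus charge. C9 is the methylene end on N5. C7 carries a formal minus charge and the trifluoromethoxy group, and it is joined to N5 and to C6. C4 is the methylene end of the vinyl group on C7. So the two methylene ends are the atoms to watch.

C9-C4 forms, and a ring closes. The product ring holds five atoms: N5, C7, C6, C4 and C9. C7-C6 rises to a double bond. N5-C9 drops to a single bond. C6-C4 drops to a single bond.

As drawn, from left to right, this step is a 1,5-electrocyclisation of a C-vinyl azomethine ylide.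

Now my questions. How high is the saddle point? From which starting point do I count it? What happens to the number when I keep the geometries and change the method? What happens when a continuum surrounds the molecule?

I fix the convention before anything else: what follows is electronic energy at ωB97M-V/def2-TZVP on geometries from B3LYP-D3(BJ)/def2-SVP in the gas phase wherever nothing else is named, with each barrier counted from the reactant at its lowest located minimum. On that count, the step has a barrier of 8.5 kcal/mol in electronic energy above the reactant at its lowest located minimum at ωB97M-V/def2-TZVP//B3LYP-D3(BJ)/def2-SVP in the gas phase.

I change the starting point next. The same saddle point has a barrier of 7.8 kcal/mol in electronic energy above the minimum at the reactant end of the path at ωB97M-V/def2-TZVP//B3LYP-D3(BJ)/def2-SVP in the gas phase.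

Now the method, with the structures held fixed. On the geometries optimised at B3LYP-D3(BJ)/def2-SVP, the saddle point's and those of the minima on both sides, the barrier in electronic energy above the reactant at its lowest located minimum in the gas phase comes to 10.4 kcal/mol at B3LYP-D3(BJ)/def2-SVP, 10.3 kcal/mol at M06-2X/6-311+G(d,p), 9.7 kcal/mol at PBE0-D3(BJ)/def2-TZVP, 9.6 kcal/mol at ωB97X-D/def2-TZVP and 8.5 kcal/mol at ωB97M-V/def2-TZVP.

I take three of these one at a time. Set against B3LYP-D3(BJ)/def2-SVP, M06-2X/6-311+G(d,p)//B3LYP-D3(BJ)/def2-SVP moves the barrier, counted from the reactant at its lowest located minimum, by 0.1 kcal/mol, which counts as about the same, both in electronic energy in the gas phase. Next, set against B3LYP-D3(BJ)/def2-SVP, PBE0-D3(BJ)/def2-TZVP//B3LYP-D3(BJ)/def2-SVP moves the barrier, counted from the reactant at its lowest located minimum, by 0.7 kcal/mol, which counts as about the same, both in electronic energy in the gas phase. The third one is this: set against B3LYP-D3(BJ)/def2-SVP, ωB97X-D/def2-TZVP//B3LYP-D3(BJ)/def2-SVP moves the barrier, counted from the reactant at its lowest located minimum, by 0.8 kcal/mol, which counts as about the same, both in electronic energy in the gas phase.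

I turn to the continuum now. Going from the gas phase to the SMD (solvation model based on density) continuum model of toluene at B3LYP-D3(BJ)/def2-SVP, in electronic energy, moves the barrier, counted from the reactant at its lowest located minimum, by 0.8 kcal/mol, which counts as about the same. I swap the surroundings. Going from the gas phase to a conductor-like polarizable continuum model of acetonitrile at B3LYP-D3(BJ)/def2-SVP, in electronic energy, raises the barrier, counted from the reactant at its lowest located minimum, by 2.0 kcal/mol. One more continuum remains. Going from the gas phase to the SMD (solvation model based on density) continuum model of acetonitrile at B3LYP-D3(BJ)/def2-SVP, in electronic energy, raises the barrier, counted from the reactant at its lowest located minimum, by 1.9 kcal/mol.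

Where does the step lead? The ring closure shows a reaction energy in electronic energy between the minima at the two ends of the path at B3LYP-D3(BJ)/def2-SVP in the gas phase that comes to -39.8 kcal/mol. The step has a reaction energy in electronic energy between the minima at the two ends of the path at ωB97M-V/def2-TZVP//B3LYP-D3(BJ)/def2-SVP in the gas phase that comes to -47.5 kcal/mol.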